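`N#C[C:6]1=[C:8](c2c(F)c(F)c(F)c(F)c2F)[C@H:3]2O[C@@H:5]1[CH:2]=[CH:1]2`

Bonds to make and break in this one: C3-C1 and C5-C2 go on the breaking list, and the making list stays empty, in `N#C[C:6]1=[C:8](c2c(F)c(F)c(F)c(F)c2F)[C@H:3]2O[C@@H:5]1[CH:2]=[CH:1]2>>N#C[c:6]1[c:8](-c2c(F)c(F)c(F)c(F)c2F)[cH:3]o[cH:5]1.[CH:1]#[CH:2]`.

The step drawn here, read from left to right, is a retro-Diels-Alder loss of an alkyne from a 7-oxanorbornadiene to a furan.

The reactant is a bicycle. Its six-membered carbon ring runs C1, C2, C5, C6, C8, C3, and one oxygen bridges C3 and C5. Each of those two bridgehead carbons bears that oxygen and one hydrogen. Two carbon-carbon double bonds are drawn. C2-C1 is the bare one, with one hydrogen on each carbon, C1 bonded to C3 and C2 bonded to C5. C8-C6 is the substituted one: C6 carries the cyano group and is bonded to C5, while C8 carries the pentafluorophenyl group and is bonded to C3. So each bridgehead has one neighbour from each double bond.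

Now the changes. C3-C1 breaks and C5-C2 breaks, which frees the C1 and C2 pair as a molecule of its own. C2-C1 rises to a triple bond. C3-C8 rises to a double bond, and so does C6-C5. C8-C6 drops to a single bond. The two bonds from the oxygen to C3 and C5 stay on as drawn, and no bond inside the cyano group or the pentafluorophenyl group changes.

New in the product is the five-membered furan ring, closed through the oxygen, with the cyano and pentafluorophenyl groups on neighbouring carbons and a hydrogen on each carbon next to the oxygen. The other product is acetylene.

On geometries from B3LYP-D3(BJ)/def2-SVP throughout: electronic energies in the gas phase, with barriers from the reactant at its lowest located minimum.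

-2.0 kcal/mol: by so much this step's barrier moves from B3LYP-D3(BJ)/def2-SVP, 39.9 kcal/mol, to B3LYP-D3(BJ)/def2-TZVP, 37.9 kcal/mol.

That move has a median of -1.6 kcal/mol in its class (153 steps computed alike) and runs from -2.4 kcal/mol to -1.2 kcal/mol in eight of ten: this step lies inside that span.

A next step of this class computed alike: its barrier at B3LYP-D3(BJ)/def2-SVP plus the class's median, give or take 0.8 kcal/mol, is what to expect at B3LYP-D3(BJ)/def2-TZVP: it held in eight of ten or more of these steps.

On this step itself 39.9 kcal/mol with the median added gives 38.3 kcal/mol, 0.4 kcal/mol from the 37.9 kcal/mol at B3LYP-D3(BJ)/def2-TZVP: within that allowance.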